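What happens when the norbornene meets this substrate, and what is the barrier?

Let us begin with the drawing: `C[c:10]1[n:4][n:3][c:11](-c2ccc(C(=O)Nc3nc(NC4CC4)c4ncn([C@H]5C=C[C@@H](CO)O5)c4n3)cc2)[n:9][n:8]1.C1C[C@H]2C[C@@H]1[CH:7]=[CH:6]2>>C[C@:10]12[N:4]=[N:3][C@:11](c3ccc(C(=O)Nc4nc(NC5CC5)c5ncn([C@H]6C=C[C@@H](CO)O6)c5n4)cc3)([N:9]=[N:8]1)[C@H:7]1[C@@H]3CC[C@@H](C3)[C@@H:6]21`

The substrate has a six-membered ring with four nitrogens. C10 and C11 stand opposite each other in that ring. C10 carries a methyl group and lies between N4 and N8. C11 lies between N3 and N9 and carries a benzene ring, and that ring bears the amide that joins the rest of the molecule. On the other side, C7 and C6 make up the double bond of the norbornene; each carries one hydrogen and sits next to a bridgehead carbon.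

In kind, the step is a cycloaddition of an alkene to a tetrazine, as far as the bicycle that still holds nitrogen.

Compare the two sides of the drawing. C11-C7 and C10-C6 are the two bonds that form. C7-C6 turns into a single bond. In the ring, N4-N3 and N9-N8 rise to double bonds, while N3-C11, C11-N9, C10-N4 and C10-N8 drop to single bonds. This leaves several open questions. How long are the new bonds at the saddle point? Has one of them come further than the other? What has happened to the ring? Which partner gives up electrons? The source of both energies and geometries is a neural network potential named OrbMol v2. The potential imitates ωB97M-V with def2-TZVPD. Energies and geometries both include a correction from a small network taught on similar steps at the potential's target DFT level.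

Take the distances now. The transition state shows lengths of 2.19 Å for C11-C7 and 2.16 Å for C10-C6. Next to these stand a C11-C7 distance of 1.56 Å at the product end and a C10-C6 distance of 1.55 Å at the path's end.

A word on the quantities that come next: bond orders (Wiberg) and charges were computed with GFN2-xTB. The two new bonds appear as C11-C7 with a bond order of 0.27 at the saddle point and C10-C6 with a bond order of 0.29. The alkene carbons show C7-C6 with a bond order of 1.52. Around the carbon with the benzene ring, the calculation finds N3-C11 with a bond order of 1.26 and C11-N9 with a bond order of 1.21. Around the carbon with the methyl group, we find C10-N4 with a bond order of 1.25 and C10-N8 with a bond order of 1.22. The two nitrogen pairs show N4-N3 with a bond order of 1.51 and N9-N8 with a bond order of 1.56.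

And the electrons? The norbornene has given up electron density at the saddle point, and the substrate has taken up electron density at the transition state.

Now for your question on the energy. For everything that follows, gas-phase electronic energy is meant, counted from the complex of both partners. How high is the climb? The computation shows a barrier that comes to 15.1 kcal/mol. And where does the step finish? The step closes with a reaction energy that comes to -22.0 kcal/mol from one end of the path to the other. The start is one located arrangement of the partners, in one conformer, which need not be the lowest.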